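`CC(C)/[CH:9]=[S+:8]/[O-:2].C/[CH:6]=[CH:3]/c1ccco1`

What does the change of one group on C3, from methyl to 2-furyl, do to the barrier and to the transition state of this ring closure?

In both reactions the partner `CC(C)/[CH:9]=[S+:8]/[O-:2]` is the same: a chain of C9, S8 and O2 with an isopropyl group on C9. In both, the alkene, `C/[CH:6]=[CH:3]/c1ccco1` in the 2-furyl member and `C/[CH:6]=[CH:3]/C` in the methyl member, carries a methyl group on C6, and the same two bonds form, C9-C6 and O2-C3. The two new bonds close a ring of five atoms: C9, S8, O2, C3 and C6. C9-S8 drops to a single bond, and C6-C3 drops to a single bond. Drawn for the 2-furyl member, the step is `CC(C)/[CH:9]=[S+:8]/[O-:2].C/[CH:6]=[CH:3]/c1ccco1>>CC(C)[C@@H:9]1[S:8][O:2][C@@H:3](c2ccco2)[C@@H:6]1C`.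

One thing differs: the group on C3, a 2-furyl group in one reaction and a methyl group in the other. C3 is itself a reacting atom, bonded to the changed group, and O2-C3 closes on it. C6, the other alkene carbon, stands next to it, and C9-C6 forms there. How far does the barrier move? What does each new bond look like at the transition state? Where does the step end?

Unless something else is named, an energy here is an electronic energy at ωB97M-V/def2-TZVP on geometries from B3LYP-D3(BJ)/def2-SVP in the gas phase, and a barrier is counted from the separated molecules. Where a member can go endo or exo, its endo transition state is the one taken; the exo paths are not compared here. Endo and exo go by the alkene's methyl group here, and not by the group that is varied. In the calculation, from the methyl member to the 2-furyl member the barrier in electronic energy above the separated molecules at ωB97M-V/def2-TZVP//B3LYP-D3(BJ)/def2-SVP in the gas phase goes down by 1.3 kcal/mol, from 19.7 kcal/mol to 18.4 kcal/mol.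

Next come the two transition states, bond by bond. By bond order is meant the Wiberg bond order in the IAO basis, at B3LYP-D3(BJ)/def2-SVP. What does O2-C3, the new bond on the changed carbon, look like in each member? In distance, O2-C3 at the transition state of the 2-furyl member, 2.40 Å, is longer than that bond at the transition state of the methyl member, 2.23 Å. In bond order, the share of its change in bond order that O2-C3 has made at the transition state of the methyl member, 30%, is larger than that at the transition state of the 2-furyl member, 23%.

What of C9-C6, the new bond on the carbon next to C3? In distance, C9-C6 at the transition state of the 2-furyl member, 2.10 Å, is shorter than that bond at the transition state of the methyl member, 2.21 Å. In bond order, the share of its change in bond order that C9-C6 has made at the transition state of the methyl member, 39%, is smaller than that at the transition state of the 2-furyl member, 46%. Setting the two new bonds of the 2-furyl member side by side, at the transition state of the 2-furyl member, C9-C6 is further along than O2-C3. As for the place on the path, the transition state is early in both members.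

Both products hold the closed ring, `CC(C)[C@@H]1SO[C@@H](c2ccco2)[C@@H]1C` and `CC(C)[C@@H]1SO[C@@H](C)[C@@H]1C`. For the whole step, the reaction energy in electronic energy between the separate, relaxed molecules of the two sides at ωB97M-V/def2-TZVP//B3LYP-D3(BJ)/def2-SVP in the gas phase for the 2-furyl member, -32.0 kcal/mol, is higher than that for the methyl member, -35.7 kcal/mol. For a second view of the barrier, the barrier in electronic energy above the separated molecules at B3LYP-D3(BJ)/def2-SVP in the gas phase for the methyl member, 8.7 kcal/mol, is higher than that for the 2-furyl member, 6.3 kcal/mol.

And the C9-C6 distance at the transition state: does it go with the barrier in this pair?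

In this pair the lower barrier in electronic energy above the separated molecules at ωB97M-V/def2-TZVP//B3LYP-D3(BJ)/def2-SVP in the gas phase goes with the shorter C9-C6 distance at the transition state.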